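You need two new bonds and two broken ones in `CN(C)[c:7]1nc[cH:9][n:5][n:1]1.FC(F)(F)C[C:8]#[CH:2]>>CN(C)[c:7]1nc[cH:9][c:8](CC(F)(F)F)[cH:2]1.[N:5]#[N:1]`: C7-C2 and C9-C8 form, C7-N1 and N5-C9 break. Which atoms does that join? The terminal alkyne carbon C2 goes to C7, the ring carbon that bears the dimethylamino group, and C8, which bears the trifluoroethyl group, goes to C9. N1 and N5 stay bonded to each other and leave as dinitrogen, and a new six-membered ring of five carbons and one nitrogen remains.

The step drawn here, read from left to right, is a Diels-Alder reaction of a triazine or pyridazine with an alkyne in which dinitrogen leaves in the same kinetic step. From the saddle point the path followed at this level leads down to the aromatic ring and dinitrogen and passes the bicyclic adduct's geometry without stopping at a minimum.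

The saddle point and the minima on both sides were optimised at B3LYP-D3(BJ)/def2-SVP, and every other level in this case is a single point on those geometries. How high is the barrier, what is the reaction energy, and how far do the numbers differ from one level to the next?

Begin with the geometry's own level. For what comes now, the setting, unless another is named: electronic energy, B3LYP-D3(BJ)/def2-SVP, the gas phase, with a barrier measured from the separated molecules. The calculation gives a barrier of 24.5 kcal/mol above the separated molecules, in electronic energy at B3LYP-D3(BJ)/def2-SVP in the gas phase. Beside it stands a -94.8 kcal/mol reaction energy between the separate, relaxed molecules of the two sides, in electronic energy at B3LYP-D3(BJ)/def2-SVP in the gas phase.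

What about B3LYP-D3(BJ)/6-31G(d), where the basis set alone is new? This single point yields a barrier of 23.2 kcal/mol above the separated molecules, in electronic energy at B3LYP-D3(BJ)/6-31G(d)//B3LYP-D3(BJ)/def2-SVP in the gas phase. Its energies of the two sides give a -95.0 kcal/mol reaction energy between the separate, relaxed molecules of the two sides, in electronic energy at B3LYP-D3(BJ)/6-31G(d)//B3LYP-D3(BJ)/def2-SVP in the gas phase. In electronic energy in the gas phase, the change from B3LYP-D3(BJ)/def2-SVP to B3LYP-D3(BJ)/6-31G(d)//B3LYP-D3(BJ)/def2-SVP lowers the barrier, counted from the separated molecules, by 1.3 kcal/mol.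

And what of PBE0-D3(BJ)/def2-TZVP, where functional and basis set are both new? Here you read a barrier of 23.5 kcal/mol above the separated molecules, in electronic energy at PBE0-D3(BJ)/def2-TZVP//B3LYP-D3(BJ)/def2-SVP in the gas phase. The two sides are separated by a -95.1 kcal/mol reaction energy between the separate, relaxed molecules of the two sides, in electronic energy at PBE0-D3(BJ)/def2-TZVP//B3LYP-D3(BJ)/def2-SVP in the gas phase.

Three levels remain, all with one further functional, so go through their basis sets one at a time. What does ωB97X-D/def2-SVP say? The computed values are a barrier of 27.2 kcal/mol above the separated molecules, in electronic energy at ωB97X-D/def2-SVP//B3LYP-D3(BJ)/def2-SVP in the gas phase and a -97.0 kcal/mol reaction energy between the separate, relaxed molecules of the two sides, in electronic energy at ωB97X-D/def2-SVP//B3LYP-D3(BJ)/def2-SVP in the gas phase. In electronic energy in the gas phase, the change from B3LYP-D3(BJ)/def2-SVP to ωB97X-D/def2-SVP//B3LYP-D3(BJ)/def2-SVP raises the barrier, counted from the separated molecules, by 2.7 kcal/mol.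

And ωB97X-D/6-311+G(d,p)? This single point has a barrier of 28.1 kcal/mol above the separated molecules, in electronic energy at ωB97X-D/6-311+G(d,p)//B3LYP-D3(BJ)/def2-SVP in the gas phase and a -96.8 kcal/mol reaction energy between the separate, relaxed molecules of the two sides, in electronic energy at ωB97X-D/6-311+G(d,p)//B3LYP-D3(BJ)/def2-SVP in the gas phase. In electronic energy in the gas phase, the change from B3LYP-D3(BJ)/def2-SVP to ωB97X-D/6-311+G(d,p)//B3LYP-D3(BJ)/def2-SVP raises the barrier, counted from the separated molecules, by 3.6 kcal/mol.

And the last one, ωB97X-D/def2-TZVP? On the same geometries you get a barrier of 30.1 kcal/mol above the separated molecules, in electronic energy at ωB97X-D/def2-TZVP//B3LYP-D3(BJ)/def2-SVP in the gas phase and a -96.8 kcal/mol reaction energy between the separate, relaxed molecules of the two sides, in electronic energy at ωB97X-D/def2-TZVP//B3LYP-D3(BJ)/def2-SVP in the gas phase. In electronic energy in the gas phase, the change from B3LYP-D3(BJ)/def2-SVP to ωB97X-D/def2-TZVP//B3LYP-D3(BJ)/def2-SVP raises the barrier, counted from the separated molecules, by 5.6 kcal/mol.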